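At the reactant end of the path, before any bond has started to change, there are two separate molecules: a pyrone and an alkene. The reaction as drawn is `O=c1o[cH:8][cH:3][cH:5][cH:1]1.CO/[CH:4]=[CH:6]\C>>CO[C@H:4]1[C@@H:1]2C(=O)O[C@@H:8]([CH:3]=[CH:5]2)[C@H:6]1C`. The step drawn here, read from left to right, is a Diels-Alder reaction of a 2-pyrone with an alkene.

The pyrone is a six-membered ring of five carbons and one oxygen. Going round it from the carbonyl carbon, one meets the ring oxygen, then C8, C3, C5 and C1, and C1 is bonded to the carbonyl carbon again. Each of these four labelled carbons carries one hydrogen and no other group. As drawn, the ring has its double bonds at C1-C5 and C3-C8, with the single bond C5-C3 between them. The two ends of this run of four carbons differ: C1 is bonded to the carbonyl carbon, and C8 is bonded to the ring oxygen.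

The alkene has its double bond at C4-C6. C4 bears a methoxy group and one hydrogen. C6 bears a methyl group and one hydrogen. The two groups are drawn on the same side of the double bond.

Two bonds form: C1-C4 forms, and C8-C6 forms. The carbon beside the carbonyl carbon joins the carbon with the methoxy group, and the carbon beside the ring oxygen joins the carbon with the methyl group. Along the run of four carbons, C1-C5 drops to a single bond, C3-C8 drops to a single bond, and C5-C3 rises to a double bond. In the alkene, C4-C6 drops to a single bond.

The product is one bicyclic molecule. C1 and C8 are its bridgeheads, and three bridges run between them: the carbonyl carbon with the ring oxygen, C5 and C3 with their double bond, and C4 and C6. A new six-membered ring of carbons runs through C1, C5, C3, C8, C6 and C4. The carbonyl group and the ring oxygen stay in the molecule as a lactone bridge. The methoxy group stands on C4, bonded to the bridgehead C1, and the methyl group stands on C6, bonded to the bridgehead C8. The product is drawn with a defined configuration at C1, C4, C6 and C8.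

At B3LYP-D3(BJ)/def2-SVP in the gas phase: electronic energies, counted from the complex of the two partners; a bond's progress is the share made of its change in Wiberg bond order between the path's two ends. The step has a barrier of 22.2 kcal/mol and a reaction energy of -14.7 kcal/mol. At the saddle point C1-C4 measures 2.62 Å (bond order 0.23) and C8-C6 measures 1.94 Å (bond order 0.52). On the mean the two forming bonds have come 39% of their way at the saddle point; the 181 steps of its class computed alike show a median of 40%, eight of ten between 37% and 43%: this step lies inside that span. These steps split at their median reaction energy, -14.4 kcal/mol: the more downhill half has its saddle points at a median of 40%, the other half at 41%: within a point of each other: in this class the two halves do not part; this step is of the more downhill half. Three classes computed alike, in the order of their median reaction energies, each with that median and with the median of how far the bonds have come at its saddle points: a retro-Diels-Alder loss of dinitrogen from the bicyclic adduct of an azine and an alkene, 376 steps: -35.3 kcal/mol, 39%; this step's class, 181 steps: -14.4 kcal/mol, 40%; a loss of dinitrogen from a 2,5-disubstituted tetrazole to a nitrile imine, 328 steps: +20.2 kcal/mol, 68%. Within 3 points of the median of this step's class: there lie eight of ten or more of its steps, and so much a next step of the class has to allow for. B3LYP-D3(BJ)/def2-SVP puts this step's reaction energy too high: on the same geometries ωB97M-V/def2-TZVP gives -21.8 kcal/mol. At ωB97M-V/def2-TZVP the median reaction energy for this step's class would be about -21 kcal/mol in place of -14.4 kcal/mol.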